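`[CH:5]#[N+:2][S-:6].c1coc([C:7]2=[CH:4]CCC2)n1>>c1coc([C@@:7]23CCC[C@@H:4]2[S:6][N:2]=[CH:5]3)n1`

`FC(F)[C:5]#[N+:2][S-:6].c1coc([C:7]2=[CH:4]CCC2)n1>>FC(F)[C:5]1=[N:2][S:6][C@H:4]2CCC[C@@:7]12c1ncco1`

One class holds both reactions shown: taken from left to right as drawn, either one is a 1,3-dipolar cycloaddition of a nitrile sulfide to an alkene.

The alkene on the left-hand side is the same in the hydrogen member and the difluoromethyl member: a five-membered carbocycle with a double bond C7-C4, where C7 carries an oxazole ring and C4 carries one hydrogen. Beside it stands a nitrile sulfide, an open chain of C5, N2 and S6, with a triple bond C5-N2, a positive formal charge on N2 and a negative one on S6. The right-hand side of each member is one neutral bicyclic molecule. Its new five-membered ring consists of C5, N2, S6, C4 and C7, and it shares the bond C4-C7 with the carbocycle. Two bonds form: C5-C7 and S6-C4. C7-C4 drops to a single bond, and C5-N2 is drawn as a double bond on the right-hand side. No bond between labelled atoms is gone altogether, while both formal charges are. The one group that is changed stands on C5: a hydrogen atom in the hydrogen member, a difluoromethyl group in the difluoromethyl member. On the left-hand side this group sits on the carbon end of the nitrile sulfide, an atom whose bonds change. On the right-hand side it sits on that same atom, now a ring member bonded to C7 and N2.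

A reaction energy is, for both members, the difference between the separate, relaxed molecules of the two sides, left-hand side subtracted from right-hand side; lower means more negative or less positive, and a lower member is named only where the two differ by more than 1.0 kcal/mol; the four reaction energies are electronic energies, computed for the gas phase; structures are not part of the comparison: reactants and products are those optimised at B3LYP-D3(BJ)/def2-SVP for both levels.

At B3LYP-D3(BJ)/def2-SVP the reaction energy of the hydrogen member is -42.7 kcal/mol and that of the difluoromethyl member -50.2 kcal/mol, so that the difluoromethyl member lies 7.5 kcal/mol lower.

For the reaction energy at ωB97M-V/def2-TZVP the calculation returns -50.9 kcal/mol for the hydrogen member and -58.3 kcal/mol for the difluoromethyl member: a difference of 7.4 kcal/mol, and the difluoromethyl member lies lower.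

Run the difluoromethyl member's reaction forwards and the hydrogen member's backwards, on paper: the energy of that exchange is the difluoromethyl member's reaction energy less the hydrogen member's.

Putting ωB97M-V/def2-TZVP in place of B3LYP-D3(BJ)/def2-SVP shifts the hydrogen member's reaction energy by -8.2 kcal/mol and the difluoromethyl member's by -8.1 kcal/mol; the difference was -7.5 kcal/mol and becomes -7.4 kcal/mol: a change of 0.1 kcal/mol.

In this class, where 1,131 pairs of 621 reactions are counted, the median shift of a reaction energy is 7.4 kcal/mol in size, the median change of a difference 0.5 kcal/mol; eight in ten differences change by 1.1 kcal/mol or less; 879 pairs can be ranked at B3LYP-D3(BJ)/def2-SVP, and at ωB97M-V/def2-TZVP the ranking is unchanged in 798, reversed in none and lost, as too close, in 81; that count includes this pair.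

If a further pair from the class is to be judged, no correction is applied: the difference at B3LYP-D3(BJ)/def2-SVP is taken over at ωB97M-V/def2-TZVP, and eight times out of ten that misses by 1.1 kcal/mol or less; in 798 of the 879 ranked pairs the lower member stays the same; for a single reaction energy the median shift is 7.4 kcal/mol, two times the difference's 0.5 kcal/mol or more; what is measured is the change of level, not the error of either level.

For this pair the rule is off by 0.1 kcal/mol, a miss within the 1.1 kcal/mol that covers eight pairs in ten; the ranking is the same both times: the difluoromethyl member lies lower at B3LYP-D3(BJ)/def2-SVP and at ωB97M-V/def2-TZVP.

How often such an estimate holds was counted on some computed cases of the class; for further cases it may hold less often.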